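Bonds to make in `[BH3-:9][NH3+:1].C/[CH:7]=[N:5]/C>>[BH2:9][NH2:1].C[CH2:7][NH:5]C`: H1-N5 and H9-C7; bonds to break: H1-N1 and B9-H9. As drawn, from left to right, this step is a transfer of two hydrogens from an amine borane to an imine. The amine borane on the left has three hydrogens on N1, H1 among them, and three on B9, H9 among them; as drawn, B9 carries the formal negative charge and N1 the formal positive one. In the imine, C7 carries a methyl group and one hydrogen, N5 carries a methyl group, and C7-N5 drops to a single bond on the product side. Two molecules stand on the right. One is the aminoborane, with two hydrogens each on B9 and N1 and no formal charges. The other is an amine: C7 is now a methylene carbon with the former H9 on it, and N5 has the former H1, its methyl group and the ethyl group that ends in C7. The geometries come from B3LYP-D3(BJ)/def2-SVP and stay the same at both levels; all energies are electronic energies in the gas phase; a reaction energy is the difference between the separate, relaxed molecules of the two sides. The reaction energy of this step is -26.5 kcal/mol at B3LYP-D3(BJ)/def2-SVP, -25.8 kcal/mol at B3LYP-D3(BJ)/def2-TZVP; the shift is +0.7 kcal/mol. Within the class, over 127 counted steps, the shift has a median of +1.1 kcal/mol, eight of ten from +0.5 kcal/mol to +1.8 kcal/mol; this step, one of those counted, lies inside that span. On a further step of the class, its reaction energy at B3LYP-D3(BJ)/def2-SVP plus 1.1 kcal/mol stands for the one at B3LYP-D3(BJ)/def2-TZVP, allowing 0.7 kcal/mol (how far the span above reaches from its median); the margin tells how well the one level can stand in for the other in this class, not how accurate either is. For this step the rule yields -26.5 kcal/mol plus 1.1 kcal/mol, that is -25.4 kcal/mol; at B3LYP-D3(BJ)/def2-TZVP the calculation gives -25.8 kcal/mol, a gap of 0.4 kcal/mol, inside the margin.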